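`CO[C:1](/[CH:2]=[CH:7]\[CH:4]=[CH:5]/[CH:8]=[CH2:10])=[CH2:6]`

The bond to be made is C10-C6, and no bond has to break outright, as the drawing shows: `CO[C:1](/[CH:2]=[CH:7]\[CH:4]=[CH:5]/[CH:8]=[CH2:10])=[CH2:6]>>CO/[C:1]1=[CH:2]/[CH:7]=[CH:4]\[CH:5]=[CH:8]/[CH2:10][CH2:6]1`. The two methylene ends of the chain, C6 and C10, have to meet, and the product carries a ring of eight carbon atoms. The double bonds must shift as well. C1-C6, C7-C2, C5-C4 and C10-C8 each drop to a single bond, while C2-C1, C4-C7 and C8-C5 each rise to a double bond. A methoxy group sits on C1, right beside the end carbon C6, and the other end carries no such group.

This leaves several questions open. How long is the new bond at the transition state, and how far has it come? How far have the bonds along the chain moved by then? Do the two ends differ in what happens to their charges? And how high is the barrier?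

By bond order is meant the Wiberg bond order in the IAO basis, by charge the IAO charge, at B3LYP-D3(BJ)/def2-SVP. The optimised transition state has C10-C6 at 2.33 Å at the transition state and a bond order of 0.30 for C10-C6. The path ends with C10-C6 at 1.53 Å at the product end of the path. C10-C6 stands at 27% of its change in bond order at the transition state. Beside the new bond, the transition state has a bond order of 1.48 for C1-C6 and a bond order of 1.55 for C10-C8. Along the chain, it has a bond order of 1.25 for C2-C1, a bond order of 1.32 for C4-C7 and a bond order of 1.33 for C8-C5. The saddle point is early.

Now the two ends. The methoxy-side end shows a charge of -0.37 e on C6 at the reactant end of the path and a charge of -0.33 e on C6 at the transition state. The opposite end shows a charge of -0.26 e on C10 at the reactant end of the path and a charge of -0.24 e on C10 at the transition state.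

The step drawn here, read from left to right, is an 8 pi electrocyclic ring closure of an octatetraene. The barrier is counted from the lowest conformer of the tetraene; the reactant end of the computed path is a coiled form of the chain that lies above that conformer, so the small height over that end is not the barrier of the reaction.

The energies remain. Unless something else is named, an energy here is an electronic energy at ωB97M-V/def2-TZVP on geometries from B3LYP-D3(BJ)/def2-SVP in the gas phase and a barrier is counted from the reactant at its lowest located minimum. The calculation gives a barrier of 16.5 kcal/mol above the reactant at its lowest located minimum, in electronic energy at ωB97M-V/def2-TZVP//B3LYP-D3(BJ)/def2-SVP in the gas phase. The step ends with a -15.7 kcal/mol reaction energy between the reactant and the product, each at its lowest located minimum, in electronic energy at ωB97M-V/def2-TZVP//B3LYP-D3(BJ)/def2-SVP in the gas phase.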